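Question: what is the barrier of the step below, and which numbers can stand for it?

The step as drawn is `COC(=O)[N:5]=[N+:9]=[N-:7].c1ccc(C[C:3]#[CH:8])nc1>>COC(=O)[n:5]1[n:9][n:7][cH:8][c:3]1Cc1ccccn1`. N5 of the azide carries the ester group and is bonded to N9, which is bonded to the end nitrogen N7. On the other partner, C3 carries a methylene group that leads to a pyridine ring, and C8 is the terminal alkyne carbon with its hydrogen. N5-C3 forms and N7-C8 forms. The product holds a five-membered ring of three nitrogens and two carbons, with the ester group and the methylene group on neighbouring ring atoms. As drawn, from left to right, this step is a 1,3-dipolar cycloaddition of an azide to an alkyne.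

The forecaster reasoned that the ester group would draw electron density from the azide and would make it a better partner for the alkyne. It reasoned that this should pull the barrier down. The forecaster judged that the pairing of N5 with C3 would be the less favoured orbital match, but was probably mistaken, since the usual orbital picture favours this pairing, in which the azide's electrophilic end N7 meets the terminal carbon C8. It thought that ester and methylene on adjacent ring atoms would place this path slightly above the other pairing. Bending the azide should also cost a little of its conjugation with the ester. The forecaster expected a downhill step because two pi bonds and the cumulated azide would give way to a ring with two new sigma bonds. It thought that the ester on a ring nitrogen would leave the ring a bit less stabilised than an alkyl group would.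

Unless something else is named, barriers are counted from the separated molecules and given in electronic energy, in the gas phase, at ωB97M-V/def2-TZVP//B3LYP-D3(BJ)/def2-SVP. The calculation finds a barrier of 21.1 kcal/mol above the separated molecules, in electronic energy at ωB97M-V/def2-TZVP//B3LYP-D3(BJ)/def2-SVP in the gas phase. The blind forecast of 24.0 kcal/mol for the barrier in electronic energy above the separated molecules at ωB97M-V/def2-TZVP//B3LYP-D3(BJ)/def2-SVP in the gas phase proved 2.9 kcal/mol too high.

The other starting point is the complex that the two partners form. From there the calculation reaches a barrier of 26.1 kcal/mol above the complex of the two partners, in electronic energy at ωB97M-V/def2-TZVP//B3LYP-D3(BJ)/def2-SVP in the gas phase.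

The level of theory is the next thing to vary. Level after level on the same structures (the saddle point and the minima on both sides, from B3LYP-D3(BJ)/def2-SVP), the barrier in electronic energy above the separated molecules in the gas phase reads 13.3 kcal/mol at B3LYP-D3(BJ)/def2-SVP, 12.1 kcal/mol at B3LYP-D3(BJ)/6-31G(d), 18.7 kcal/mol at PBE0-D3(BJ)/def2-TZVP, 23.8 kcal/mol at ωB97X-D/def2-TZVP and 21.1 kcal/mol at ωB97M-V/def2-TZVP. Each level can also be read as a shift. First, with B3LYP-D3(BJ)/def2-SVP as the reference, B3LYP-D3(BJ)/6-31G(d)//B3LYP-D3(BJ)/def2-SVP gives a barrier, counted from the separated molecules, that is 1.2 kcal/mol lower, in electronic energy in the gas phase. Next, with B3LYP-D3(BJ)/def2-SVP as the reference, PBE0-D3(BJ)/def2-TZVP//B3LYP-D3(BJ)/def2-SVP gives a barrier, counted from the separated molecules, that is 5.4 kcal/mol higher, in electronic energy in the gas phase. Then, with B3LYP-D3(BJ)/def2-SVP as the reference, ωB97X-D/def2-TZVP//B3LYP-D3(BJ)/def2-SVP gives a barrier, counted from the separated molecules, that is 10.5 kcal/mol higher, in electronic energy in the gas phase.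

The path ends with a reaction energy of -62.0 kcal/mol between the minima at the two ends of the path, in electronic energy at ωB97M-V/def2-TZVP//B3LYP-D3(BJ)/def2-SVP in the gas phase. The same two minima show a reaction energy of -60.8 kcal/mol between the minima at the two ends of the path, in electronic energy at B3LYP-D3(BJ)/def2-SVP in the gas phase. The step as a whole has a reaction energy of -67.0 kcal/mol between the separate, relaxed molecules of the two sides, in electronic energy at ωB97M-V/def2-TZVP//B3LYP-D3(BJ)/def2-SVP in the gas phase. The blind forecast of -58.0 kcal/mol for the reaction energy in electronic energy between the separate, relaxed molecules of the two sides at ωB97M-V/def2-TZVP//B3LYP-D3(BJ)/def2-SVP in the gas phase proved 9.0 kcal/mol too high.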